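The cyclobutyl member is `C[C:8]#[N+:2][CH2-:4].C[C:1](C1CCC1)=[CH2:7]>>C[C:8]1=[N:2][CH2:4][CH2:7][C@@:1]1(C)C1CCC1`, and the cyanomethyl member is `C[C:8]#[N+:2][CH2-:4].C[C:1](CC#N)=[CH2:7]>>C[C:8]1=[N:2][CH2:4][CH2:7][C@@:1]1(C)CC#N`. Each of the two reactions drawn here, read from left to right, is a 1,3-dipolar cycloaddition of a nitrile ylide to an alkene.

The single change between the two structures is the group on C1 of the alkene: a cyclobutyl ring, joined through one of its four ring carbons, in the cyclobutyl member, and a methylene carrying a cyano group in the cyanomethyl member. The nitrile ylide is identical in both reactions: a methyl group on C8, C8 triply bonded to the positively charged N2, and N2 bonded to C4, a methylene carbon with the negative formal charge. In each alkene, C7 is an unsubstituted methylene end, doubly bonded to C1, and C1 carries a methyl group in addition to the varied group. In both members C8-C1 and C4-C7 form, two new bonds that join the ends of the ylide to the ends of the alkene, and C1-C7 drops to a single bond. The triple bond of the ylide appears as a carbon-nitrogen double bond in the product, and no bond breaks. The varied group sits directly on C1, an atom at which a new bond forms. Each product is a five-membered ring of C8, N2, C4, C7 and C1, a cyclic imine with a methyl group on C8, and C1 is a quaternary stereocentre bearing a methyl group and the varied group.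

Every barrier below is computed at B3LYP-D3(BJ)/def2-SVP in the gas phase; both members' barriers are counted from the separated molecules; a gap is called only where it is larger than 1.0 kcal/mol; both kinds of energy are computed on one set of geometries, optimised at B3LYP-D3(BJ)/def2-SVP, with the harmonic frequencies from there; 298.15 K and 1 atm, ideal gas, are the conditions of the free energies; from two separated molecules a barrier in free energy also counts the free motion that is lost when the two move as one at the saddle point, which the electronic energy leaves out. In electronic energy the calculation gives 5.1 kcal/mol for the cyclobutyl member and 2.5 kcal/mol for the cyanomethyl member; the cyanomethyl member's is the lower by 2.6 kcal/mol. The barriers in free energy are 17.9 kcal/mol for the cyclobutyl member and 15.8 kcal/mol for the cyanomethyl member; the cyanomethyl member's is the lower by 2.1 kcal/mol. Between electronic energy and free energy the two barriers move by +12.8 kcal/mol (the cyclobutyl member) and +13.3 kcal/mol (the cyanomethyl member); the cyanomethyl member's barrier less the cyclobutyl member's makes a gap of -2.6 kcal/mol before the change and of -2.1 kcal/mol after, a move of 0.5 kcal/mol. Among 84 counted pairs that 96 reactions of the class form, a single barrier moves by a median of 13.1 kcal/mol, the gap of a pair by a median of 0.3 kcal/mol, signs left aside; eight of ten gaps stay within 0.7 kcal/mol; where the gap is called in electronic energy, in 57 pairs, the order holds in free energy in 55, turns in none and is too close to call in 2; this pair is among those counted. For a further pair of this class, what the gap is in electronic energy serves as the estimate in free energy, and eight of ten stay within 0.7 kcal/mol of that; a barrier by itself moves by 13.1 kcal/mol in the median, at least twice as far as a gap (0.3 kcal/mol); these numbers leave aside how near the harmonic treatment comes to the truth. Worked on this pair: a move of 0.5 kcal/mol, within the allowance of 0.7 kcal/mol; the cyanomethyl member has the lower barrier in electronic energy and in free energy alike: the order holds.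

How often such an estimate holds was counted on some computed cases of the class; for further cases it may hold less often.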